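Which bonds have to be made and broken to take apart the ring on the left of `O[N:1]1[CH:6]=N[CH2:8][CH:4]1O>>O/[N:1]=[CH:4]\O.N1=[CH:6][CH2:8]1`?

What changes in this step is this: a carbon-carbon bond forms, a carbon-carbon bond breaks, a carbon-nitrogen bond breaks and a carbon-nitrogen single bond becomes a double bond; the class of this step holds steps that start from one molecule, taken from two public data sets and computed anew, that share one pattern of such changes with it. Of a structure only the changing bonds, and which of them have an atom in common, decide on membership; 10 non-hydrogen atoms is the largest member's size.

The bond to make is C8-C6, and the two to break are C4-C8 and N1-C6, while C4-N1 rises to a double bond. Start with the reactant, `O[CH:4]1[CH2:8]N=[CH:6][N:1]1O`: a five-membered ring of N1, C6, a nitrogen without a label, C8 and C4. N1 carries a hydroxyl group and is bonded to C4 and C6. C6 bears one hydrogen and a double bond to the unlabelled nitrogen, which is singly bonded to the methylene carbon C8. C4 bears a hydroxyl group and one hydrogen, and it links C8 to N1. One molecule becomes two. The new bond C8-C6 closes a three-membered ring, `[CH:6]1=N[CH2:8]1`, of C6, C8 and the unlabelled nitrogen. The other product, `O/[CH:4]=[N:1]\O`, is an open chain: N1 now bears its hydroxyl group and a double bond to C4, and C4 bears a hydroxyl group and one hydrogen. At the saddle point the reacting atoms C4, C8, C6 and N1 form a ring of four atoms.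

Gas phase, electronic energies, barriers from the minimum at the reactant end of the path; the geometries come from B3LYP-D3(BJ)/def2-SVP. Between B3LYP-D3(BJ)/def2-SVP and ωB97M-V/def2-TZVP this step's barrier moves by -1.4 kcal/mol: from 96.7 kcal/mol to 95.3 kcal/mol. Of its class 162 steps are computed alike: for them that move has a median of +2.0 kcal/mol, and eight of ten lie between -2.4 kcal/mol and +4.5 kcal/mol: this step lies inside that span. A median move of +2.0 kcal/mol is less than the scatter around it: the allowance counts for more than the median; take the barrier at B3LYP-D3(BJ)/def2-SVP of a next step computed alike and add the median of its class; the barrier at ωB97M-V/def2-TZVP should lie within 4.4 kcal/mol of that: it held in eight of ten or more of these steps. Left as it stands, this step's 96.7 kcal/mol at B3LYP-D3(BJ)/def2-SVP lies 1.4 kcal/mol from its barrier at ωB97M-V/def2-TZVP; with the median added the sum reads 98.7 kcal/mol and misses by 3.4 kcal/mol: within the allowance; on this step the median added makes the miss larger, not smaller. The 162 steps counted include this step.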